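Notes for later, structures up front: `Fc1c(ccc(c1)Br)C(=O)N(c1c(cc(Oc2ccccc2)cc1)[C@@:2]([O-:6])(OCC(F)(F)F)[NH2+:3]CCC)C(C)C.c1cc[nH:4][c:11](=[O:8])c1>>FC(F)(CO[C@:2]([OH:6])(c1cc(ccc1N(C(C)C)C(c1ccc(Br)cc1F)=O)Oc1ccccc1)[NH:3]CCC)F.c1[c:11]([n:4]ccc1)[OH:8]`.

The forecaster thought of the pyridone as a shuttle with two working ends. Its N4-H4 should hand H4 to O6, while O8 should take H3 from N3. What happens here is a proton relay through 2-pyridone that turns a zwitterionic tetrahedral adduct into the neutral one.

What the drawing gives me: C2 bears O6, N3, the trifluoroethoxy group and an aryl ring. That ring carries a phenoxy group and an amide nitrogen, and this nitrogen has an isopropyl group and a bromofluorobenzoyl group. N3 has a propyl chain and a formal positive charge, and O6 has a formal negative charge. In the products both are neutral, and the pyridone is drawn as its hydroxy tautomer with the former H3 on O8. O6-H4 and H3-O8 form; N3-H3 and N4-H4 break.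

Now the forecaster's reasoning on the two protons. The forecaster judged O6 to be a strongly basic alkoxide. It argued that the trifluoroethoxy group and the aryl ring should temper O6 only modestly. It judged N3 to be a strongly acidic ammonium centre. It reasoned that the pyridone nitrogen hydrogen should be fairly acidic too. It expected H4 to have gone further than H3 because O6 should be the strongest base present. It expected O6-H4 in the transition state to be close to a normal hydroxyl bond. It reasoned that negative charge developing on O8 should pull H3 strongly. It expected N3-H3 to be stretched only moderately at the transition state.

The barrier came from the same thinking. The forecaster thought the charge separation in the substrate poorly stabilized. It reasoned that neutralizing this separation should release a large amount of energy. It assumed that both contacts to the pyridone should be in place in the reactants. It pictured a cyclic arrangement that should need little reorganization. The forecaster concluded that the barrier should be very low and committed to a figure.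

Now the calculation. The origin of the energies and structures is OrbMol v2 (a neural network potential). Counting starts at the reactant-side minimum, with gas-phase electronic energy, except where stated; at the start of the path the molecules lie together as a single complex.

Height comes first, then the bonds. The optimised saddle point comes with a 5.6 kcal/mol barrier. The blind guess of 2.5 kcal/mol for the barrier turned out 3.1 kcal/mol too low. On the energy balance of the step, the calculation reports a reaction energy that comes to -2.2 kcal/mol between the path's two minima, the products lying together as one complex. At this level and between these minima, the step releases less energy than the forecaster expected. The path was traced from one initial conformer.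

GFN2-xTB provided the bond orders, of Wiberg's kind. On the forming side the transition state has an O6-H4 bond order of 0.51 at the transition state and an H3-O8 bond order of 0.22. On the breaking side it has an N3-H3 bond order of 0.66 and an N4-H4 bond order of 0.35. At C2 and O8 the same structure has a C2-O6 bond order of 1.12, a C2-N3 bond order of 0.83 and an O8-C11 bond order of 1.37.

Now the lengths, beginning with the proton H4. In the reactant the pyridone has N4-H4 of length 1.05 Å at the reactant end, and the transition state has N4-H4 at 1.36 Å in the transition structure. For the bond at O6, the product has O6-H4 of length 0.99 Å in the path's last minimum, and the transition state has O6-H4 at 1.14 Å at the transition state. The guess of 1.10 Å for O6-H4 ended up 0.04 Å too short. O6-H4 at the transition state, 1.14 Å, is shorter than H3-O8, 1.46 Å. The bond at O8 in the product shows H3-O8 at 1.00 Å at the product end.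

The remaining length is the one at the ammonium nitrogen. The reactant has N3-H3 measuring 1.04 Å in the path's first minimum, and the transition state has an N3-H3 length of 1.12 Å in the transition structure. The guess of 1.18 Å for N3-H3 came out 0.06 Å too long. The potential was trained to match ωB97M-V with def2-TZVPD. A shift fitted to DFT on like steps lowered the energy of the saddle point by three tenths of a kcal/mol.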